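Four bonds are at stake in `FC(F)[CH2:6][OH:3].FC(F)C[CH:5]=[O:1]>>FC(F)[CH:6]=[O:3].FC(F)C[CH2:5][OH:1]`: H6-C5 and H3-O1 form, H6-C6 and O3-H3 break. Read the drawing atom by atom. In the alcohol `[OH:3][CH2:6]C(F)F`, C6 carries H6 and O3 carries H3. In the carbonyl compound `[O:1]=[CH:5]CC(F)F`, C5 and O1 carry neither of them. Both hydrogens change molecule in the same step, H6 from carbon to carbon and H3 from oxygen to oxygen. C6-O3 rises to a double bond, giving `O=CC(F)F`, and C5-O1 drops to a single bond, giving `OCCC(F)F`. The step drawn here, read from left to right, is an uncatalysed transfer of two hydrogens from an alcohol to a carbonyl group.

What has to be known now? How high is the saddle point that connects the two sides, and counted from where? Is a number for it a property of the saddle point alone, or of the method that produced it too? And where does the step end once the saddle point is crossed?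

A barrier means something only with its convention attached. Every figure below comes with one: unless the sentence names something else, read every energy as electronic energy at ωB97M-V/def2-TZVP on geometries from B3LYP-D3(BJ)/def2-SVP in the gas phase and every barrier as measured from the separated molecules. With that settled, how high is the climb? The calculation finds a barrier of 30.6 kcal/mol at ωB97M-V/def2-TZVP//B3LYP-D3(BJ)/def2-SVP in the gas phase, in electronic energy, above the separated molecules.

A sceptic now holds the structures still and changes only the method that prices them. What does the same saddle point cost then? Keeping the structures of the saddle point and of the minima on both sides as B3LYP-D3(BJ)/def2-SVP gave them, the barrier in electronic energy above the separated molecules in the gas phase is 20.4 kcal/mol at B3LYP-D3(BJ)/def2-SVP, 29.4 kcal/mol at M06-2X/def2-TZVP, 18.5 kcal/mol at PBE0-D3(BJ)/def2-SVP, 24.3 kcal/mol at ωB97X-D/def2-SVP and 30.6 kcal/mol at ωB97M-V/def2-TZVP. The geometries came from one of these methods, and each other method has to be compared with that one. How large is each shift, and in which direction? Taking the methods in turn, in electronic energy in the gas phase, the change from B3LYP-D3(BJ)/def2-SVP to M06-2X/def2-TZVP//B3LYP-D3(BJ)/def2-SVP raises the barrier, counted from the separated molecules, by 9.0 kcal/mol. Next, in electronic energy in the gas phase, the change from B3LYP-D3(BJ)/def2-SVP to PBE0-D3(BJ)/def2-SVP//B3LYP-D3(BJ)/def2-SVP lowers the barrier, counted from the separated molecules, by 1.9 kcal/mol. Last, in electronic energy in the gas phase, the change from B3LYP-D3(BJ)/def2-SVP to ωB97X-D/def2-SVP//B3LYP-D3(BJ)/def2-SVP raises the barrier, counted from the separated molecules, by 3.9 kcal/mol.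

What remains to be known is where the step leads. The path closes with a 7.6 kcal/mol reaction energy at B3LYP-D3(BJ)/def2-SVP in the gas phase, in electronic energy, between the minima at the two ends of the path. The same two ends carry an 8.1 kcal/mol reaction energy at ωB97M-V/def2-TZVP//B3LYP-D3(BJ)/def2-SVP in the gas phase, in electronic energy, between the minima at the two ends of the path.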